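How far does the barrier of this step depend on the kind of calculation, and what do I allow for on a next step of its kind?

Look at the groups on the reacting atoms of this step in the drawn reaction: `N[C:7](=[O:5])[C:1](O)(O)[C:9](=O)O>>N[C:7]([O:5][C:9](=O)O)=[C:1](O)O`. Steps of two public data sets, computed anew, with the same pattern of forming, breaking and order-changing bonds between the same elements make up its class.

The reactant is a chain of three carbons, neutral as drawn. C1 stands in the middle and bears two hydroxyl groups, and its other two single bonds run to C7 and C9. On one side lies C7, the carbon of a primary amide: it bears an amino group and is doubly bonded to O5. On the other side lies C9, the carbon of a carboxylic acid group: it bears a hydroxyl group and a carbonyl oxygen of its own. Counted along the chain, O5 stands three bonds from C9, by way of C7 and C1.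

The step takes C9 off C1 and places it on O5. C1-C9 breaks and C9-O5 forms, and the carboxyl carbon exchanges a carbon partner for an oxygen partner. Between those two sites, C7-O5 drops to a single bond and C1-C7 rises to a double bond. The hydroxyl groups and the amino group stay on their atoms, and no hydrogen changes its atom. At the saddle point the reacting atoms C1, C7, O5 and C9 form a ring of four atoms.

New in the product are the double bond between C1 and C7 and the link from C7 through O5 to C9. C7 now bears the amino group and O5, and C9 bears O5, a carbonyl oxygen and a hydroxyl group: a half ester of carbonic acid.

The geometries come from B3LYP-D3(BJ)/def2-SVP; the barriers, electronic energies in the gas phase, count from the minimum at the reactant end of the path. At B3LYP/def2-SVP this step's barrier is 71.8 kcal/mol, at B3LYP-D3(BJ)/def2-SVP 72.1 kcal/mol: a move by +0.3 kcal/mol. Over 241 steps of the class, computed alike, that change has a median of +0.3 kcal/mol; its middle eight tenths run from -0.4 kcal/mol to +0.7 kcal/mol: this step lies inside that span. The class's median move, +0.3 kcal/mol, is small: what counts on a next step of this class computed alike is the allowance: the barrier at B3LYP/def2-SVP with the median added came within 0.7 kcal/mol of the barrier at B3LYP-D3(BJ)/def2-SVP in eight of ten or more of these steps. For this step too the sum came within the allowance: 72.1 kcal/mol, 0.0 kcal/mol from its barrier at B3LYP-D3(BJ)/def2-SVP; taken as it is, the barrier at B3LYP/def2-SVP misses that at B3LYP-D3(BJ)/def2-SVP by 0.3 kcal/mol; this step is itself among the 241 steps counted.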